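Which bonds have to be made and broken to carry `C[C:1](/[CH:9]=[C:3](/c1cccc(C(F)(F)F)c1)[CH:8]=[CH2:4])=[C:7]=O>>C[C:1]1=[CH:9][C:3](c2cccc(C(F)(F)F)c2)=[CH:8][CH2:4][C:7]1=O` from left to right?

C7-C4 is the one bond that forms, and every other change is a change of bond order between atoms that stay joined. The step drawn here, read from left to right, is a six-electron ring closure of a dienylketene to a cyclohexa-2,4-dienone.

On the left stands an open chain. One end of it is the ketene carbon C7, which carries the oxygen and shares a double bond with C1. C1 bears a methyl group and is joined to C9. C9 and C3 share a double bond, and C3 bears a phenyl ring with a trifluoromethyl group in the meta position. C3 is also joined to C8, and C8 shares a double bond with the methylene end C4. C4 carries two hydrogens, while C8 and C9 carry one each.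

On the right stands a six-membered carbon ring with a ketone group in it. The new C7-C4 bond closes that ring. C7-C1 drops to a single bond, C1-C9 rises to a double bond, C9-C3 drops to a single bond, C3-C8 rises to a double bond, and C8-C4 drops to a single bond. The carbonyl carbon C7 has C1, with its methyl group, on one side and the ring methylene C4 on the other. C7 carries no hydrogen on either side of the arrow.

The geometries come from B3LYP-D3(BJ)/def2-SVP and stay the same at both levels; electronic energies in the gas phase are used throughout; a reaction energy is the difference between the minima at the two ends of the path. This step's reaction energy reads -31.3 kcal/mol at M06-2X/def2-TZVP and -33.3 kcal/mol at ωB97M-V/def2-TZVP: a shift of -2.0 kcal/mol. Over 67 counted steps of this class, the median shift is -2.0 kcal/mol, with eight of ten between -2.4 kcal/mol and -1.8 kcal/mol; this step, one of those counted, lies inside that span. For a further step of this class, the reaction energy at ωB97M-V/def2-TZVP is estimated as the one at M06-2X/def2-TZVP less 2.0 kcal/mol, with a margin of 0.4 kcal/mol, that span's farthest reach from its median; that margin is on the change of level alone. On this step -31.3 kcal/mol less 2.0 kcal/mol gives -33.3 kcal/mol, which is the value computed at ωB97M-V/def2-TZVP to the tenth.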